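In `C=CC[N+:1](=[CH2:3])[O-:9].C[C:5]([N+](=O)[O-])=[CH2:7]>>C=CC[N:1]1[CH2:3][CH2:7][C@:5](C)([N+](=O)[O-])[O:9]1`, which bonds have to be made and broken, and what does the calculation say about the barrier of this step?

As drawn, from left to right, this step is a 1,3-dipolar cycloaddition of a nitrone to an alkene.

Two bonds have to be made: C3-C7 and O9-C5. No bond has to break outright, but two double bonds become single: C3-N1 drops to a single bond, and C7-C5 drops to a single bond.

Now look at each partner. In the nitrone, `C=CC[N+:1](=[CH2:3])[O-:9]`, N1 carries a positive formal charge and three substituents: the allyl group, O9 and C3. O9 is singly bonded to N1 and carries the negative formal charge. C3 is a methylene end, double-bonded to N1. The allyl group has a carbon-carbon double bond of its own, and that bond stays as drawn in the product.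

The alkene, `C[C:5]([N+](=O)[O-])=[CH2:7]`, has its methylene end at C7, double-bonded to C5. C5 bears a methyl group and a nitro group, and the nitro group keeps its own pair of formal charges throughout.

So the two methylene ends, C3 and C7, join, and O9 joins the substituted carbon, C5. At the saddle point the reacting atoms form a ring of five atoms, and the shape is endo.

The product, `C=CC[N:1]1[CH2:3][CH2:7][C@:5](C)([N+](=O)[O-])[O:9]1`, holds a new five-membered ring of N1, C3, C7, C5 and O9. N1 is neutral there and keeps the allyl group. C5 now bears the methyl group, the nitro group, O9 and C7, and it is a stereocentre as drawn.

The geometries come from B3LYP-D3(BJ)/def2-SVP; the barriers, electronic energies in the gas phase, count from the complex of the two partners. Counted from the separated molecules this step's barrier at B3LYP-D3(BJ)/def2-SVP is negative, -1.6 kcal/mol: the two first bind to a complex 11.3 kcal/mol below them, and the saddle point still lies below where they started; so the barriers here count from that complex. The depth of the complex is no sharp number here: in a double-zeta basis close partners borrow each other's basis functions, and that lowers both the complex and the transition state by a few kcal/mol against the separated molecules. The barrier of this step: 9.7 kcal/mol at B3LYP-D3(BJ)/def2-SVP; 11.6 kcal/mol at B3LYP-D3(BJ)/def2-TZVP; the move, +1.9 kcal/mol. That move has a median of +2.5 kcal/mol in its class (386 steps computed alike) and runs from +1.7 kcal/mol to +3.1 kcal/mol in eight of ten: this step lies inside that span. What to allow for on a next step of this class computed alike: 0.8 kcal/mol around the barrier at B3LYP-D3(BJ)/def2-SVP with the class's median added, as in eight of ten or more of these steps. On this step itself 9.7 kcal/mol with the median added gives 12.2 kcal/mol, 0.6 kcal/mol from the 11.6 kcal/mol at B3LYP-D3(BJ)/def2-TZVP: within that allowance; taken as it is, the barrier at B3LYP-D3(BJ)/def2-SVP misses that at B3LYP-D3(BJ)/def2-TZVP by 1.9 kcal/mol; this step is itself among the 386 steps counted.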